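Start with what sits around the reacting atoms in `CC(=O)c1ccc[c:8]([O:5]/[C:3](C)=[N:4]/C)c1>>CC(=O)c1ccc[c:8]([N:4](C)[C:3](C)=[O:5])c1`. On the left, C8 is a carbon of a benzene ring and it carries O5. Both ring carbons next to C8 bear hydrogen. One of those carbons stands next to the ring carbon that holds the acetyl group, so the acetyl group is meta to O5. O5 leads on to C3, which carries a methyl group and a double bond to N4. N4 carries a methyl group of its own and no hydrogen. Reading along the chain gives C8, O5, C3, N4: an aryl imidate, with the ring on oxygen and the nitrogen at the other end.

On the right the same atoms are joined differently. C8 holds N4. N4 holds its methyl group, the ring and C3, so three carbons sit on it. C3 keeps its methyl group and bears a double bond to O5, which has nothing else attached. That is a tertiary amide on an aromatic ring. No atom enters or leaves, so the two sides are isomers, and neither structure as drawn bears a formal charge. No hydrogen changes place. The acetyl group stays meta to the reacting ring carbon, and both methyl groups stay on the atoms that held them.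

What happens, then, is a shift of the ring from oxygen to nitrogen. The ring carbon C8 lets go of one end of the oxygen-carbon-nitrogen unit and takes up the other end. The carbon-nitrogen double bond of the left side is gone on the right, and a carbon-oxygen double bond stands in its place. What does it cost to carry the ring across?

Each number in a solvent rests on single points at the gas-phase geometries, in electronic energy at B3LYP-D3(BJ)/def2-SVP, and is set against the gas phase; the barrier is counted from the minimum at the reactant end of the path; up to 0.5 kcal/mol counts as about the same. The path in question runs from the imidate to the amide through one saddle point. The calculation finds for this step a barrier of 40.7 kcal/mol in the gas phase. The conductor-like model lowers the barrier by 3.4 kcal/mol in acetonitrile and lowers it by 1.8 kcal/mol in toluene. SMD lowers the barrier by 3.7 kcal/mol in acetonitrile and lowers it by 2.1 kcal/mol in toluene. Which of the two continuum models is used, the conductor-like one or SMD, moves the barrier by no more than 0.5 kcal/mol for either solvent. By charge is meant the IAO charge. The labelled atoms are the ring carbon C8, the oxygen O5, the carbon C3 that bears a methyl group, and the nitrogen N4 that bears the other: C8-N4 forms, C8-O5 breaks, O5-C3 rises to a double bond and C3-N4 drops to a single bond. Signs aside, the labelled atoms bear about as much charge at the transition state as at the reactant end of the path. Of every 100 steps computed alike whose labelled atoms bear about as much charge, signs aside, at the transition state, acetonitrile in the conductor-like model lowers the barrier in 46, leaves it about the same in 36 and raises it in 18: this step is one of the 46 with the lower barrier; in SMD acetonitrile lowers this step's barrier.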